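`CC(=O)[C:4](C)=[N+:3]=[N-:5].c1cc([C:2]#[CH:6])ccn1`

What does exchanging the 4-pyridyl group on C2 of the alkyne for a difluoromethyl group do to the barrier and the transition state of its cycloaddition with a diazo ketone?

The diazo ketone `CC(=O)[C:4](C)=[N+:3]=[N-:5]` carries a methyl group and an acetyl group on C4, and its terminal nitrogen is N5. The alkyne `c1cc([C:2]#[CH:6])ccn1` carries the 4-pyridyl group on C2 and a hydrogen on C6, while the alkyne `FC(F)[C:2]#[CH:6]` carries the difluoromethyl group on C2. The reaction is drawn as `CC(=O)[C:4](C)=[N+:3]=[N-:5].c1cc([C:2]#[CH:6])ccn1>>CC(=O)[C@:4]1(C)[N:3]=[N:5][C:2](c2ccncc2)=[CH:6]1` for the first pair and as `CC(=O)[C:4](C)=[N+:3]=[N-:5].FC(F)[C:2]#[CH:6]>>CC(=O)[C@:4]1(C)[N:3]=[N:5][C:2](C(F)F)=[CH:6]1` for the second. Two bonds form, C4-C6 and N5-C2, C2-C6 drops from a triple to a double bond, and C4-N3 drops to a single bond. The varied group therefore sits directly on an atom that gains a bond.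

The forecaster reasoned that the 4-pyridyl ring would extend the pi system of the alkyne and stabilize the centre developing at C2 by conjugation. It argued that the difluoromethyl group would withdraw inductively and offer no delocalization to C2. The forecaster expected the 4-pyridyl member to have the lower barrier; it reasoned that conjugation and frontier orbital matching would outweigh any inductive benefit of the fluorinated group. It reasoned that the electron-poor pyridyl ring would temper the gap.

The setting, unless another is named: electronic energy, ωB97M-V/def2-TZVP//B3LYP-D3(BJ)/def2-SVP, the gas phase; a barrier is measured from the separated molecules. On the direction of the effect, the blind forecast that the 4-pyridyl member would have the lower barrier does not hold: the barrier in electronic energy above the separated molecules at ωB97M-V/def2-TZVP//B3LYP-D3(BJ)/def2-SVP in the gas phase for the difluoromethyl member, 13.1 kcal/mol, is lower than that for the 4-pyridyl member, 15.5 kcal/mol. The blind forecast of 2.5 kcal/mol for the gap by which the 4-pyridyl member would lie below the other, both barriers taken in electronic energy above the separated molecules at ωB97M-V/def2-TZVP//B3LYP-D3(BJ)/def2-SVP in the gas phase, came out 4.9 kcal/mol too large. Set side by side, the barrier in electronic energy above the separated molecules at ωB97M-V/def2-TZVP//B3LYP-D3(BJ)/def2-SVP in the gas phase of the 4-pyridyl member lies 2.4 kcal/mol above that of the difluoromethyl member.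

Now the transition states. Charges are IAO charges and bond orders are Wiberg bond orders in the IAO basis, at B3LYP-D3(BJ)/def2-SVP. The transition state is early in both members. The transition state of the 4-pyridyl member has its acetyl carbonyl group s-trans to C4-N3, and has a ring of five reacting atoms. That of the difluoromethyl member has its acetyl carbonyl group s-trans to C4-N3, and has a ring of five reacting atoms.

The group stands on C2. The bond to ask about next is N5-C2, and then C4-C6 at the other end of the alkyne. The two members are about the same in the share of its change in bond order that C4-C6 has made, the share of its change in bond order that N5-C2 has made, the charge on C4 and the charge on N5, all at the transition state. On C2 itself, the charge on C2 at the transition state of the 4-pyridyl member, -0.06 e, is more positive than that at the transition state of the difluoromethyl member, -0.10 e. Turning to the terminal alkyne carbon, the 4-pyridyl member has a charge of -0.22 e on C6 at the transition state of the 4-pyridyl member, and the difluoromethyl member has a charge of -0.20 e on C6 at the transition state of the difluoromethyl member.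

Where the step ends is the next question, with the new five-membered ring closed, and here the reaction energy in electronic energy between the separate, relaxed molecules of the two sides at ωB97M-V/def2-TZVP//B3LYP-D3(BJ)/def2-SVP in the gas phase for the 4-pyridyl member, -50.7 kcal/mol, is higher than that for the difluoromethyl member, -52.9 kcal/mol. For comparison, the barrier in electronic energy above the separated molecules at B3LYP-D3(BJ)/def2-SVP in the gas phase for the 4-pyridyl member, 12.2 kcal/mol, is higher than that for the difluoromethyl member, 10.1 kcal/mol.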